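Two carbon-carbon bonds have to be made in `C[N+:7](=[CH2:6])[CH2-:4].CCO[CH:2]=[C:8](C)C>>CCO[C@H:2]1[CH2:6][N:7](C)[CH2:4][C:8]1(C)C`: C6-C2 and C4-C8 form. On the other side stand the two double bonds of the drawing: C6-N7 drops to a single bond, and C2-C8 drops to a single bond. As drawn, from left to right, this step is a 1,3-dipolar cycloaddition of an azomethine ylide to an alkene.

In the ylide `C[N+:7](=[CH2:6])[CH2-:4]`, N7 carries a methyl group and the formal positive charge, C6 is a methylene end joined to N7 by the double bond, and C4 is a second methylene end with the formal negative charge. In the alkene `CCO[CH:2]=[C:8](C)C`, C2 carries a hydrogen and the ethoxy group, and C8 carries two methyl groups. C2 and C8 bear different substituents, whereas C6 and C4 are both methylene carbons, and the drawing joins C6 to C2 and C4 to C8. In the drawn product `CCO[C@H:2]1[CH2:6][N:7](C)[CH2:4][C:8]1(C)C` a ring of five atoms runs C2, C6, N7, C4, C8; the formal charges are gone, N7 is neutral and keeps its methyl group, C8 is a quaternary carbon with its two methyl groups, and C2 is a stereocentre bearing the ethoxy group. The path treated here is the exo one, with the ethoxy group as the reference group.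

Open at this stage are the place of the transition state on the path, its height, and the progress of the forming bonds there. In what follows, energies are given in electronic energy at B3LYP-D3(BJ)/def2-SVP in the gas phase and a barrier is counted from the complex of the two partners, unless something else is named. Here, by bond order is meant the Wiberg bond order in the IAO basis. The path runs in one stage.

Where does the transition state lie? The transition state lies at 34% of the stretch of the path in which the bonds change. How high does it stand? The calculation gives a 6.6 kcal/mol barrier at B3LYP-D3(BJ)/def2-SVP in the gas phase, in electronic energy, above the complex of the two partners. Beside it stands an 8.8 kcal/mol barrier at ωB97M-V/def2-TZVP//B3LYP-D3(BJ)/def2-SVP in the gas phase, in electronic energy, above the complex of the two partners. How far along is this structure by bond order? The two forming bonds have made 26% of their change in bond order at the transition state, on average: by that measure (under 40% early, over 60% late) it is early; where it lies on the way, in per cent of the stretch, is another measure.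

The atoms to look at along the path are C6 with C2 and C4 with C8. At 48% of the stretch of the path in which the bonds change, the electronic energy at B3LYP-D3(BJ)/def2-SVP in the gas phase is 3.9 kcal/mol above the complex of the two partners, with C6-C2 at 2.37 Å (bond order 0.43), C4-C8 at 2.18 Å (0.47). Then, for the same pairs of atoms, at 100% of that stretch the energy is -43.1 kcal/mol, with C6-C2 at 1.76 Å (bond order 0.89), C4-C8 at 1.61 Å (0.94). From the point at 100% of that stretch the energy has 10.6 kcal/mol yet to fall to the minimum at the product end of the path. The step as a whole comes out with a -53.7 kcal/mol reaction energy at B3LYP-D3(BJ)/def2-SVP in the gas phase, in electronic energy, between the minima at the two ends of the path.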